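`C[S@:3]([CH2:1][CH3:6])=[N:2]S(=O)(=O)C1CCC1`

Start with what is drawn and trust nothing else yet. S3 carries a methyl group and an ethyl chain, bound through C1, and it is double-bonded to N2. N2 bears a sulfonyl group, and that sulfonyl group ends in a cyclobutyl ring. C6 is the terminal carbon of the ethyl chain, next to C1, and it holds H6. The step as drawn is `C[S@:3]([CH2:1][CH3:6])=[N:2]S(=O)(=O)C1CCC1>>[CH2:6]=[CH2:1].C[S:3][NH:2]S(=O)(=O)C1CCC1`. As drawn, from left to right, this step is a syn elimination of a sulfilimine over five centres, the nitrogen taking the beta hydrogen, giving an alkene and a sulfenamide. Reading the two sides, H6-C6 breaks, C1-S3 breaks and H6-N2 forms, while C6-C1 rises to a double bond and S3-N2 drops to a single bond.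

What should one make of N2? The forecaster reasoned that N2 would act as the internal base and take H6 from C6. The forecaster argued that the sulfonyl group would weaken N2 as a base and raise the barrier. The same group should also stabilise negative charge growing on the nitrogen-sulfur fragment, so its net effect should stay moderate. The forecaster judged that the hydrogen transfer would be costly. The forecaster thought C1-S3 the weak link and expected that bond to stretch before H6-C6 gave way. H6 should move over only once C1 had lost much of its bonding to S3. The transition state should then be central, with the forming and breaking bonds partly changed. The forecaster concluded that a single saddle point would join the two ends, so the path should run in one stage.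

Now to the calculation. Energies are given in electronic energy at B3LYP-D3(BJ)/def2-SVP in the gas phase, unless something else is named, and a barrier is counted from the minimum at the reactant end of the path. By bond order is meant the Wiberg bond order in the IAO basis.

How far is H6 from N2, and how long is C1-S3, near the reactant end? At 2% of the stretch of the path in which the bonds change the electronic energy at B3LYP-D3(BJ)/def2-SVP in the gas phase is 13.5 kcal/mol above the minimum at the reactant end of the path, with H6-N2 at 2.00 Å (bond order 0.05), H6-C6 at 1.11 Å (0.89), C1-S3 at 1.96 Å (0.83). Where does the transition state lie? The transition state lies at 49% of the stretch of the path in which the bonds change. What do H6-N2, H6-C6 and C1-S3 show there? At 49% of the stretch of the path in which the bonds change the electronic energy at B3LYP-D3(BJ)/def2-SVP in the gas phase is 25.1 kcal/mol above the minimum at the reactant end of the path, with H6-N2 at 1.43 Å (bond order 0.35), H6-C6 at 1.28 Å (0.55), C1-S3 at 2.41 Å (0.44). The point at 49% of that stretch is not the path's end: its energy stands 28.5 kcal/mol above the minimum at the product end of the path. The calculation gives a -3.4 kcal/mol reaction energy in electronic energy between the minima at the two ends of the path at B3LYP-D3(BJ)/def2-SVP in the gas phase.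

Do C1-S3 and H6-C6 change one after the other? C1-S3 reaches half of its change at 49% of the stretch of the path in which the bonds change, and H6-C6 reaches half of its change at 51% of that stretch. The blind forecast that C1-S3 would change before H6-C6 along the path stays open: the calculation does not settle it. And what of H6-C6 and H6-N2 at the saddle? At the transition state, H6-C6 and H6-N2 are about equally far along. On the place of the transition state, the blind forecast that the transition state would be central holds: the three forming and breaking bonds have made 44% of their change in bond order at the transition state, on average: by that measure (under 40% early, over 60% late) it is central; where it lies on the way, in per cent of the stretch, is another measure. The blind forecast that the path would run in one stage holds: the path runs in one stage.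

How high is the climb to that saddle? One figure is a barrier in electronic energy above the minimum at the reactant end of the path at ωB97M-V/def2-TZVP//B3LYP-D3(BJ)/def2-SVP in the gas phase that comes to 34.1 kcal/mol. Beside it stands a barrier in electronic energy above the minimum at the reactant end of the path at B3LYP-D3(BJ)/def2-SVP in the gas phase that comes to 25.1 kcal/mol. The blind forecast of 31.0 kcal/mol for the barrier in electronic energy above the minimum at the reactant end of the path at B3LYP-D3(BJ)/def2-SVP in the gas phase lies 5.9 kcal/mol over the calculated value.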